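How high is the barrier for this azide and this alkene, and how much does the number depend on the level of theory?

Start from the labels in `C=CC[N:9]=[N+:8]=[N-:2].C/[CH:3]=[CH:4]/CO>>C=CC[N:9]1[N:8]=[N:2][C@H:4](CO)[C@H:3]1C`: two bonds have to be made, N9-C3 and N2-C4. No bond is drawn as breaking outright. Instead, N9-N8 drops to a single bond, and C3-C4 drops to a single bond. C3 carries the methyl group and C4 the hydroxymethyl group, while N9 keeps its chain with the terminal double bond. The product therefore holds a five-membered ring made of N9, N8, N2, C4 and C3.

As drawn, from left to right, this step is a 1,3-dipolar cycloaddition of an azide to an alkene.

At the saddle point, the reacting atoms form a ring of five atoms. That saddle point and the minima on both sides were optimised at B3LYP-D3(BJ)/def2-SVP, and each further level here is a single point on those structures. So you have two questions to keep apart. How high is the barrier where the structures were found? And what does each further level give on the same structures?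

The level is B3LYP-D3(BJ)/def2-SVP in the gas phase, the energies are given in electronic energy and a barrier is counted from the separated molecules, unless something else is named.

Let us begin with the optimised structures. The calculation gives an 11.5 kcal/mol barrier above the separated molecules, in electronic energy at B3LYP-D3(BJ)/def2-SVP in the gas phase. For the step as a whole, it gives a -32.3 kcal/mol reaction energy between the separate, relaxed molecules of the two sides, in electronic energy at B3LYP-D3(BJ)/def2-SVP in the gas phase.

Now take a different functional and basis set. This single point brings a 15.7 kcal/mol barrier above the separated molecules, in electronic energy at PBE0-D3(BJ)/def2-TZVP//B3LYP-D3(BJ)/def2-SVP in the gas phase. The same structures show a -34.6 kcal/mol reaction energy between the separate, relaxed molecules of the two sides, in electronic energy at PBE0-D3(BJ)/def2-TZVP//B3LYP-D3(BJ)/def2-SVP in the gas phase. Set against the starting level, in electronic energy in the gas phase, the change from B3LYP-D3(BJ)/def2-SVP to PBE0-D3(BJ)/def2-TZVP//B3LYP-D3(BJ)/def2-SVP raises the barrier, counted from the separated molecules, by 4.2 kcal/mol.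

Next comes a third functional, with a Pople-style basis set. Here you get a 17.6 kcal/mol barrier above the separated molecules, in electronic energy at ωB97X-D/6-311+G(d,p)//B3LYP-D3(BJ)/def2-SVP in the gas phase. Its figure for the whole step is a -36.0 kcal/mol reaction energy between the separate, relaxed molecules of the two sides, in electronic energy at ωB97X-D/6-311+G(d,p)//B3LYP-D3(BJ)/def2-SVP in the gas phase. Against the starting level, in electronic energy in the gas phase, the change from B3LYP-D3(BJ)/def2-SVP to ωB97X-D/6-311+G(d,p)//B3LYP-D3(BJ)/def2-SVP raises the barrier, counted from the separated molecules, by 6.1 kcal/mol.

For the last single point, the name keeps its functional and changes its basis set. That calculation yields a 20.7 kcal/mol barrier above the separated molecules, in electronic energy at ωB97X-D/def2-TZVP//B3LYP-D3(BJ)/def2-SVP in the gas phase. For the whole step, it yields a -32.5 kcal/mol reaction energy between the separate, relaxed molecules of the two sides, in electronic energy at ωB97X-D/def2-TZVP//B3LYP-D3(BJ)/def2-SVP in the gas phase. Finally, against the starting level, in electronic energy in the gas phase, the change from B3LYP-D3(BJ)/def2-SVP to ωB97X-D/def2-TZVP//B3LYP-D3(BJ)/def2-SVP raises the barrier, counted from the separated molecules, by 9.2 kcal/mol.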